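`CCOC(=O)/[CH:2]=[CH:6]/[O:8][CH2:7][C:5]#[CH:3]>>CCOC(=O)[C@H:2]([CH:3]=[C:5]=[CH2:7])[CH:6]=[O:8]`

`Clc1ccccc1/[CH:2]=[CH:6]/[O:8][CH2:7][C:5]#[CH:3]>>Clc1ccccc1[C@@H:2]([CH:3]=[C:5]=[CH2:7])[CH:6]=[O:8]`

As drawn, from left to right, either reaction is a propargyl Claisen-type [3,3]-sigmatropic rearrangement to an allene.

In both reactions the same six-atom chain C2, C6, O8, C7, C5, C3 carries the change. Each reactant is an ether: O8 joins the alkene carbon C6, double-bonded to C2, to the methylene carbon C7, and C7 is attached to C5 of a terminal alkyne that ends in C3. Across this chain the new bond C2-C3 forms and O8-C7 breaks. C6-O8 rises to a double bond, C7-C5 also rises to a double bond, C2-C6 drops to a single bond, and C5-C3 passes from triple to double. The one group that differs stands on C2, an atom that gains a bond, and it is the group that names each member. In the ethoxycarbonyl member C2 bears an ethyl ester through its carbonyl carbon. In the 2-chlorophenyl member C2 bears a benzene ring with a chlorine atom on the ring carbon next to the point of attachment. Each product has C2 as a saturated carbon with one hydrogen, bonded to its group, to the aldehyde carbon C6, and to C3, the end of the allene C3, C5, C7.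

No lower barrier is named where the two lie within 1.0 kcal/mol; a barrier means, for both members, the height above the reactant at its lowest located minimum; all barriers here are electronic energies from one level, B3LYP-D3(BJ)/def2-SVP; one set of geometries, from the gas phase, serves both media. In the gas phase the barrier is 30.2 kcal/mol for the ethoxycarbonyl member and 27.1 kcal/mol for the 2-chlorophenyl member; the gap is 3.1 kcal/mol, and the lower barrier is the 2-chlorophenyl member's. In a conductor-like polarizable continuum model of acetonitrile one finds a barrier of 30.6 kcal/mol for the ethoxycarbonyl member and of 27.7 kcal/mol for the 2-chlorophenyl member; between the two lies a gap of 2.9 kcal/mol, the 2-chlorophenyl member being the lower. The ethoxycarbonyl member's barrier moves by +0.4 kcal/mol from the gas phase to the conductor-like model of acetonitrile, the 2-chlorophenyl member's by +0.6 kcal/mol; the gap between the two, counted as the 2-chlorophenyl member's barrier less the ethoxycarbonyl member's, changes from -3.1 kcal/mol to -2.9 kcal/mol, by 0.2 kcal/mol. Among 79 counted pairs that 54 reactions of the class form, the median size of a barrier's move is 0.5 kcal/mol, that of a gap's move 0.4 kcal/mol; 0.7 kcal/mol or less is the move of eight gaps in ten; among the 64 pairs with a called gap in the gas phase the order is the same in the conductor-like model of acetonitrile for 62, the other way round for none and too close to call for 2; this pair is among those counted. Should a further pair of this class come up, what the gap is in the gas phase serves as the estimate in the conductor-like model of acetonitrile, and eight of ten stay within 0.7 kcal/mol of that; a single barrier moves further, though by less than twice as much: 0.5 kcal/mol in the median against 0.4 kcal/mol; these numbers leave aside how near the continuum model comes to the truth. The gap of this pair moves by 0.2 kcal/mol, which lies within the 0.7 kcal/mol that covers eight cases of ten; the pair's order holds: the 2-chlorophenyl member has the lower barrier in the gas phase and in the conductor-like model of acetonitrile.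

How often such an estimate holds was counted on some computed cases of the class; for further cases it may hold less often.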